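The reacting atoms as drawn are the two alkyne carbons of an ester and the boron of a small borane, and the drawing reads `CCOC(=O)C[C:9]#[CH:3].C[BH:8]C>>CCOC(=O)C/[CH:9]=[CH:3]/[B:8](C)C`. The step drawn here, read from left to right, is a hydroboration of an alkyne by a free monomeric borane, boron and hydrogen adding to one side over four centres. Two molecules stand on the left. The first, `[CH:3]#[C:9]CC(=O)OCC`, is an ethyl ester whose acyl chain ends in a terminal alkyne: C3 is the end carbon and bears one hydrogen, while C9, its partner in the triple bond, bears the methylene group that links the alkyne to the ester carbonyl. The second, `C[BH:8]C`, is dimethylborane, in which B8 carries two methyl groups and the hydrogen H8. One molecule stands on the right: `CCOC(=O)C/[CH:9]=[CH:3]/[B:8](C)C`, an alkenyl dimethylborane with the ester group on the methylene carbon. The new bonds are C3-B8 and C9-H8, and the bond that is gone is B8-H8. C3-C9, drawn triple on the left, is drawn double on the right. Of the two alkyne carbons, the terminal one, C3, takes boron, and the inner one, C9, takes H8. The double bond is drawn trans, with B8 on C3 opposite the methylene group on C9, which places H8 and B8 on one side. The geometries, the harmonic frequencies and the energies all come from one level, B3LYP-D3(BJ)/def2-SVP in the gas phase; in this class two molecules become one; each reaction energy is the difference between the separate, relaxed molecules of the two sides: what the product side has, less what the reactant side has. The correction of this step is +4.6 kcal/mol: its reaction energy is -56.1 kcal/mol in electronic energy and -51.5 kcal/mol with zero-point energy. The correction is a change in zero-point energy, the energy that every vibration keeps even at absolute zero: two molecules end as one, so free motion has turned into further vibrations, and the product side holds more zero-point energy. Leaving the class aside and counting all 22,029 computed steps in which two molecules become one, none larger than 28 non-hydrogen atoms, around a median of +4.5 kcal/mol, four in five of the corrections lie from +3.4 kcal/mol to +5.6 kcal/mol; for a step whose class is not counted, that gives: electronic reaction energy plus 4.5 kcal/mol, margin 1.1 kcal/mol. That count is mostly of cycloadditions, though, and a whole class of any kind can lie outside its margin. Counting this class alone, 104 steps give a median correction of +4.4 kcal/mol, four in five between +3.8 kcal/mol and +4.6 kcal/mol; this step's own correction lies at the upper end of that range. To estimate the reaction energy with zero-point energy of a further step of this class, add 4.4 kcal/mol to its electronic reaction energy and allow 0.6 kcal/mol (how far that range reaches from its median); a margin here is on the correction alone, not on the reaction energy's own accuracy. On this step the coarser rule gives -51.6 kcal/mol against -51.5 kcal/mol computed: 0.1 kcal/mol apart, inside the coarser rule's margin of 1.1 kcal/mol. By the class's median, -56.1 kcal/mol plus 4.4 kcal/mol, the estimate for this step is -51.7 kcal/mol: a gap of 0.2 kcal/mol to the computed -51.5 kcal/mol, inside the class's margin of 0.6 kcal/mol; of the two the rule by the count of molecules lands nearer.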